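How high is the barrier to turning the amide link of this indole carboxamide? The drawing comes first. `c1c(c[c:5]([cH:6]c1)[NH:2][C:4]([c:3]1c(CC)c2cc(Cl)ccc2[nH]1)=[O:7])-c1cccc(n1)N(C)C` The indole carries chlorine on its benzene ring and an ethyl group on the carbon beside C3. C3 holds the carbonyl carbon C4 with O7, and N2 bears H2 and an aryl ring through C5. That ring in turn carries a pyridine with a dimethylamino group. The moving part is C4-N2. The step is a rotation about the carbon-nitrogen bond in an N-aryl amide. The side of O7 is held by C5 in the starting form and by H2 in the final form. Both geometries and energies were taken from a neural network potential, OrbMol v2.

The forecaster, seeing only the drawing, began from the partial double character of C4-N2: the nitrogen lone pair fed the carbonyl, and turning broke that overlap. A plain secondary amide served as the reference, and the forecaster judged that the aryl ring on N2 competed for the lone pair while the electron-rich indole donated into the carbonyl through C3, both weakening the starting resonance. The start was taken as the favoured arrangement, with the aryl group syn to O7 and C6 in weak contact with O7. The end was pictured as crowded against the indole side and therefore less stable, which placed the saddle nearer the end in shape. At the saddle, the forecaster saw N2 turn pyramidal, its lone pair out of overlap with the carbonyl, while the aryl ring still took some of it and the indole kept feeding C4. The remote chloro and dimethylaminopyridyl groups were dismissed as minor, and the forecaster settled on an almost single bond at the saddle and a barrier clearly under that of a plain amide.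

Energies are gas-phase electronic energy, counted from the starting form. The turn from start to end passes over a 10.3 kcal/mol barrier. The path began from one initial conformer. The end lies at 0.2 kcal/mol against the start, which counts as level. Just one of the two ways over the top was followed. A pair of torsions tracks the turn. The dihedral angle O7-C4-N2-H2 reads 70° at the top of the barrier, against about 165° in the starting form and about 5° in the final form. In the starting form the torsion O7-C4-N2-C5 is about 0°, at the top of the barrier -57°, in the final form about -155°. At the top of the barrier C5 and H2 straddle the carbonyl plane and lean toward O7. Bond lengths and angles come next. At the top of the barrier C4-N2 reads 1.45 Å; it is 1.37 Å in the starting form and 1.38 Å in the final form. At the top of the barrier C4-O7 stands at 1.20 Å; it is 1.22 Å in the starting form and 1.22 Å in the final form. At the top of the barrier the sum of the three bond angles at N2 comes to about 335°; it is 358° in the starting form and 357° in the final form. Other bonds take part. A turn about C3-C4 comes with the motion, and a turn about N2-C5 comes with the motion. The tilt about N2-C5, counted from flat, reads about 40° at the top of the barrier, against about 20° in the starting form and about 40° in the final form. The potential mimics ωB97M-V in def2-TZVPD. The forecast now meets the calculation. The guess for the barrier, 16.0 kcal/mol, turned out 5.7 kcal/mol too high. The guess for the axis at the transition state, 1.44 Å, ended up 0.01 Å too short.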